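`COC(=O)[c:7]1[n:1][n:9][cH:11][n:4][n:6]1.c1ccc([C:5]#[CH:10])nc1`

Notes to self on this step. In the ring partner, C7 carries the ester group and sits between N1 and N6, while C11 carries only a hydrogen and sits between N9 and N4. In the alkyne, C5 carries the pyridine ring and C10 carries a hydrogen. The whole thing as drawn: `COC(=O)[c:7]1[n:1][n:9][cH:11][n:4][n:6]1.c1ccc([C:5]#[CH:10])nc1>>COC(=O)[C@:7]12[N:1]=[N:9][C@H:11]([N:4]=[N:6]1)[C:5](c1ccccn1)=[CH:10]2`.

As drawn, from left to right, this step is a Diels-Alder reaction of an azine with an alkyne.

Two bonds form, C7-C10 and C11-C5. In the drawn product N1-N9 and N4-N6 are double bonds, C10-C5 is a double bond too, and all four nitrogens stay on board.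

The forecaster mistakenly reasoned that the ester group made C7 the most electron-poor site of the ring, whereas such a π acceptor makes the far carbon, C11, the more electrophilic one. It reasoned that C10 carried the larger share of the alkyne's donor orbital. The forecaster expected C7-C10 to change before C11-C5 along the path. The forecaster judged the alkyne a poor donor, and it reasoned that the ester group would keep the barrier in check. The forecaster expected a central transition state since it judged the reaction not exothermic enough for a very early saddle. No intermediate was expected to intervene, so the forecaster pictured a path that runs in one stage.

Conventions for what comes next: the setting, unless another is named: electronic energy, B3LYP-D3(BJ)/def2-SVP, the gas phase, with a barrier measured from the complex of the two partners. Also, by bond order is meant the Wiberg bond order in the IAO basis.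

The bonds to watch are C7-C10 and C11-C5. At 23% of the stretch of the path in which the bonds change, the electronic energy at B3LYP-D3(BJ)/def2-SVP in the gas phase is 16.8 kcal/mol above the complex of the two partners, with C7-C10 at 2.42 Å (bond order 0.12), C11-C5 at 2.45 Å (0.12).

Where does the transition state lie? The transition state comes at 45% of the stretch of the path in which the bonds change. The blind forecast that the transition state would be central does not hold: judged by how far the bond changes have come at the transition state, 29% on average (under 40% early, over 60% late), the transition state is early; the per cent of the stretch says where it lies on the way, which is another measure.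

Now the height of the barrier. The calculation gives a 22.1 kcal/mol barrier at ωB97M-V/def2-TZVP//B3LYP-D3(BJ)/def2-SVP in the gas phase, in electronic energy, above the complex of the two partners. Next to it stands a 20.4 kcal/mol barrier at B3LYP-D3(BJ)/def2-SVP in the gas phase, in electronic energy, above the complex of the two partners. The blind forecast of 22.0 kcal/mol for the barrier in electronic energy above the complex of the two partners at B3LYP-D3(BJ)/def2-SVP in the gas phase was 1.6 kcal/mol too high, which counts as a hit.

Do C7-C10 and C11-C5 change one after the other, or together? The blind forecast that C7-C10 would change before C11-C5 along the path does not hold: along the path C7-C10 and C11-C5 change together. For the shape of the path, the forecast that the path would run in one stage holds: the path runs in one stage.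

Back to C7-C10 and C11-C5. At 97% of the stretch of the path in which the bonds change, the electronic energy at B3LYP-D3(BJ)/def2-SVP in the gas phase is 24.4 kcal/mol below the complex of the two partners, with C7-C10 at 1.59 Å (bond order 0.97), C11-C5 at 1.58 Å (0.95).

The path goes on beyond the point at 97% of that stretch: the energy there is still 13.1 kcal/mol above the minimum at the product end of the path. The step has a reaction energy of -37.5 kcal/mol at B3LYP-D3(BJ)/def2-SVP in the gas phase, in electronic energy, between the minima at the two ends of the path.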